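At the reactant end of the path, before any bond has started to change, there is a single molecule, `CCC1=CC(=O)[C@H]1Cl`, and the step as drawn reads `CC[C:3]1=[CH:1][C:8](=O)[C@H:9]1Cl>>CC/[C:3]([CH:1]=[C:8]=O)=[CH:9]/Cl`. As drawn, from left to right, this step is an electrocyclic ring opening of a cyclobutenone to a vinylketene.

What does the reactant consist of? Its ring has four members, C3, C1, C8 and C9, joined in that sequence and closed by the bond from C9 to C3. C1 and C3 share the ring's carbon-carbon double bond. C8 is the carbonyl carbon, and its oxygen stands outside the ring.

What sits on these four atoms? C3 carries the ethyl group. C1 carries a hydrogen. C8 carries the oxygen and nothing else beyond its two ring neighbours. C9 carries a chlorine and a hydrogen, and it is a stereocentre as drawn. The chlorine-bearing carbon thus stands next to the carbonyl carbon on one side and next to the ethyl-bearing alkene carbon on the other. C1, the hydrogen-bearing alkene carbon, is the other neighbour of C8.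

Which bond breaks? C8-C9 breaks: the single bond between the carbonyl carbon and the chlorine-bearing carbon is lost. That opens the ring, and the four atoms now form a chain running C8, C1, C3, C9. Does any new bond form between atoms that were apart? The drawn structures show none: all pairs of atoms bonded in the product are bonded in the reactant too.

What happens to the three remaining bonds among these atoms? C8-C1 rises to a double bond. With its oxygen in place, C8 then bears two double bonds, the carbon-carbon one and the carbon-oxygen one, and this is the ketene end of the product. C3-C9 rises to a double bond. C1-C3 drops to a single bond. All three changes can be read off the drawn structures.

What stands at the other end of the path? It is the open chain `CC/[C:3]([CH:1]=[C:8]=O)=[CH:9]/Cl`. C3 carries the ethyl group on both sides of the reaction arrow, and here it is joined to C1 by a single bond and to C9 by a double bond. C1, with its hydrogen, stands between C3 and the ketene carbon C8. C9 carries the chlorine and the hydrogen at the alkene end of the chain, and the stereocentre of the reactant has become a carbon of a double bond, drawn with a defined configuration.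

Energies are electronic, at B3LYP-D3(BJ)/def2-SVP in the gas phase, counted from the minimum at the reactant end of the path; how far a bond has come means the share made of its change in Wiberg bond order between the path's two ends. This step's barrier is 33.7 kcal/mol and its reaction energy -3.0 kcal/mol. At the saddle point C8-C9 measures 2.16 Å (bond order 0.38).

61%: so far the breaking bond has come at the saddle point; over 632 steps of the class, computed alike, the median is 59%, and the middle eight tenths run from 56% to 63%: this step lies inside that span. Of these steps the half with a reaction energy of -1.5 kcal/mol or under has its saddle points at a median of 58%, the other half at 60%: in this class the bonds have come less far at the saddle points of the steps with the lower reaction energies; this step is of the half with the lower reaction energies. Three classes, computed alike and ordered by their median reaction energies, each with that median and, behind it, the median of how far the bonds have come at its saddle points: 196 steps of the kind a retro-Diels-Alder loss of dinitrogen from the bicyclic adduct of an azine and an alkene: -35.2 kcal/mol, 39%; 45 steps of the kind a 1,3-dipolar cycloaddition of an azimine to an alkene: -26.9 kcal/mol, 39%; this step's own class, 632 steps: -1.5 kcal/mol, 59%. A next step of this step's class has 4 points to allow for around the class's median: eight of ten or more of its steps keep within that; less far the lower that next step's reaction energy.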